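Which bonds have to be made and broken in `[H]/[N:9]=[N+:1](\[C:6]#N)[CH-:2]C>>[H]/[N:9]=[N:1]/[CH:2](C)[C:6]#N`?

C2-C6 forms and N1-C6 breaks. What changes in this step is this: a carbon-carbon bond forms and a carbon-nitrogen bond breaks; the class of this step holds steps that start from one molecule, taken from a public data set and computed anew, that share one pattern of such changes with it. Of a structure only the changing bonds, and which of them have an atom in common, decide on membership; 10 non-hydrogen atoms is the largest member's size.

Let us take the reactant atom by atom, as it is drawn. It is a single open-chain molecule, neutral overall, with two formal charges: plus on N1 and minus on C2. Reactant and product are isomers, each built from six non-hydrogen atoms. N1 has three neighbours: N9 through a double bond, and C2 and C6 through single bonds. C6 is the carbon of a cyano group, triple-bonded to a nitrogen that carries no label. N9 bears one hydrogen. C2 bears one hydrogen and a methyl group beside its bond to N1.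

At the saddle point, the reacting atoms C2, C6 and N1 form a three-membered ring, and N9 lies outside that ring.

What is new in the product is the cyano group on C2. C2 now holds four different substituents and no charge, and the drawing gives it no configuration. N1 now has two neighbours, N9 and C2, and no charge.

B3LYP-D3(BJ)/def2-SVP for energies, geometries and harmonic frequencies alike, an ideal gas at 298.15 K and 1 atm; in this class one molecule passes through the saddle point, and barriers count from the minimum at the reactant end of the path. Zero-point energy, thermal enthalpy and entropy all change on the way up; the first two changes, and minus the temperature times the third, make the electronic barrier a free energy of activation. The electronic barrier of this step, 34.5 kcal/mol, becomes 33.9 kcal/mol in free energy: the correction amounts to -0.6 kcal/mol. Four in five of 135 counted steps of the class show a correction from -3.1 kcal/mol to -0.2 kcal/mol, median -1.6 kcal/mol; this step's correction lies inside that range. For a further step of the class: its electronic barrier less 1.6 kcal/mol, margin 1.5 kcal/mol: enough in at least four of five counted steps. For this step the median correction gives 32.9 kcal/mol, the computed barrier 33.9 kcal/mol: a gap of 1.0 kcal/mol, inside the margin.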